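Before any number, what can be read off the drawing? Look at the ring `O=c1o[cH:2][c:4](-c2ccccc2)[cH:8][cH:3]1`: C2 carries the ring oxygen, C3 stands next to the ring carbonyl, and C4, a neighbour of C2, bears the phenyl group. The alkyne `FC(F)(F)[C:6]#[CH:1]` is terminal: C1 bears hydrogen and C6 bears the group that varies, here trifluoromethyl. Drawn whole, the reaction is `O=c1o[cH:2][c:4](-c2ccccc2)[cH:8][cH:3]1.FC(F)(F)[C:6]#[CH:1]>>O=C1O[C@@H:2]2[C:4](c3ccccc3)=[CH:8][C@H:3]1[CH:1]=[C:6]2C(F)(F)F`. Two bonds form, C3-C1 and C2-C6, and they close a bridged bicyclic lactone.

What differs between the four members, and where does it sit? The ring is the same in all of them. C6 is a reacting atom, and the varied group sits directly on it. The methoxy member, for instance, starts from the alkyne `CO[C:6]#[CH:1]`, and the bromo member from the alkyne `Br[C:6]#[CH:1]`. By the atom bonded to C6, the members fall into three sorts: carbon in the trifluoromethyl and methyl members, oxygen in the methoxy member, bromine in the bromo member.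

A drawing holds no barrier height. What could be guessed from the structures alone? The forecaster reasoned that the ring would pair well with an alkyne whose orbitals had been lowered. It reasoned that the trifluoromethyl group would lower the empty orbital of the alkyne and polarize it, and that this member should have the lowest barrier. The forecaster expected that the bromo member would come next, with bromine withdrawing by induction and softening the alkyne. It thought that the methoxy group would enrich the alkyne and help through a weaker reverse pairing, and that this member should sit third. The forecaster judged that the methyl group would be the weakest perturbation, and that the methyl member should face the highest barrier.

What has to be known now is the height of each barrier. Energies are given in electronic energy at ωB97M-V/def2-TZVP//B3LYP-D3(BJ)/def2-SVP in the gas phase, unless something else is named, and a barrier is counted from the separated molecules. The blind forecast that the barriers would rise in the order the trifluoromethyl member, the bromo member, the methoxy member and the methyl member holds as far as the calculation tells them apart: in rising order of the barrier in electronic energy above the separated molecules at ωB97M-V/def2-TZVP//B3LYP-D3(BJ)/def2-SVP in the gas phase: the trifluoromethyl member, 17.2 kcal/mol; the methoxy member, 20.2 kcal/mol, and the bromo member, 21.0 kcal/mol, about the same; the methyl member, 22.6 kcal/mol. A sceptic wants the width as well: the calculation puts a range of 5.4 kcal/mol between the lowest and the highest value of the barrier in electronic energy above the separated molecules at ωB97M-V/def2-TZVP//B3LYP-D3(BJ)/def2-SVP in the gas phase in the series.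

What else changes from member to member? Start with the overall energy of the reaction. In rising order of the reaction energy in electronic energy between the separate, relaxed molecules of the two sides at ωB97M-V/def2-TZVP//B3LYP-D3(BJ)/def2-SVP in the gas phase: the methoxy member, -51.4 kcal/mol; the trifluoromethyl member, -48.2 kcal/mol; the bromo member, -46.9 kcal/mol; the methyl member, -40.2 kcal/mol. Does the reaction energy go along with the barrier here? Among the four members, in four of the five pairs that differ in both, the lower barrier in electronic energy above the separated molecules at ωB97M-V/def2-TZVP//B3LYP-D3(BJ)/def2-SVP in the gas phase goes with the lower reaction energy between the separate, relaxed molecules of the two sides, in the other one with the higher.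

The next quantity is the distance between C3 and C1 at the transition state. In rising order of the length of C3-C1 at the transition state: the methyl member, 2.26 Å; the trifluoromethyl member, 2.31 Å; the bromo member, 2.35 Å; the methoxy member, 2.41 Å. And the distance at the transition state, does it go along with the barrier here? Among the four members, in three of the five pairs that differ in both, the lower barrier in electronic energy above the separated molecules at ωB97M-V/def2-TZVP//B3LYP-D3(BJ)/def2-SVP in the gas phase goes with the longer C3-C1 distance at the transition state, in the other two with the shorter: the two do not go one way together.

A length is one thing and a bond order another. Bond orders remain to be asked about, and bond orders are Wiberg bond orders in the IAO basis, at B3LYP-D3(BJ)/def2-SVP. The transition state is early in all four members. How far have the two forming bonds come, member by member? Take the trifluoromethyl member: C3-C1 stands at 30% of its change in bond order at the transition state of the trifluoromethyl member, and C2-C6 stands at 34% of its change in bond order. C2-C6 and C3-C1 are about equally far along at the transition state of the trifluoromethyl member. Then the methyl member: C3-C1 stands at 32% of its change in bond order at the transition state of the methyl member, and C2-C6 stands at 35% of its change in bond order. C2-C6 and C3-C1 are about equally far along at the transition state of the methyl member. Turning to the methoxy member, C3-C1 stands at 26% of its change in bond order at the transition state of the methoxy member, and C2-C6 stands at 36% of its change in bond order. With bromine on C6, C3-C1 stands at 28% of its change in bond order at the transition state of the bromo member, and C2-C6 stands at 34% of its change in bond order.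

One last thing has to be asked of these transition states: how evenly do the two new bonds grow? The calculation assigns a synchronicity of 0.94 at the transition state of the trifluoromethyl member and a synchronicity of 0.95 at the transition state of the methyl member. Beside these stand a synchronicity of 0.85 at the transition state of the methoxy member and a synchronicity of 0.89 at the transition state of the bromo member.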